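`c1c(-c2ccc(N3C(O[C@@H](CO)C3)=O)c[n+]2[O-])[c:9]c(c(F)c1)OC[CH:4]=[CH2:6]`

The bonds at stake are C4-C9 and C6-C4 in `c1c(-c2ccc(N3C(O[C@@H](CO)C3)=O)c[n+]2[O-])[c:9]c(c(F)c1)OC[CH:4]=[CH2:6]>>c1cc(-c2ccc(F)c3OC[C@@H:4]([c:9]23)[CH2:6])[n+]([O-])cc1N1C(O[C@@H](CO)C1)=O`. C4-C9 forms. C6-C4 becomes single. No bond breaks in the drawing.

The change drawn is a closure of a five-membered ring by an aryl radical at an allyl group.

What sits around the reacting atoms? C9 is the ring carbon with the open valence. One of its neighbours bears the oxygen of the allyl group, and the other bears the pyridine oxide ring, which carries a cyclic carbamate with a hydroxymethyl group. Fluorine stands on the ring carbon next to the oxygen-bearing one. C4 is the inner alkene carbon, and C6 is the terminal methylene.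

What does the new ring contain? It runs through C9, C4, the methylene next to oxygen, that oxygen and the ring carbon bearing it. C6 stands outside this ring, and in the product it is a methylene with the unpaired electron.

How far apart are C4 and C9 in the transition state? The optimised structure has C4-C9 at 2.30 Å at the saddle, against C4-C9 measuring 1.52 Å in the path's last minimum.

And what of the alkene bond? The allyl group has C6-C4 measuring 1.32 Å at the path's start, alongside C6-C4 measuring 1.35 Å at the saddle point. The product carries C6-C4 measuring 1.49 Å at the end of the path.

How high is the barrier? For the energies, gas-phase electronic energy is meant, counted from the minimum at the start of the path. OrbMol v2 (a neural network potential) provided coordinates and energies. The computation returns a 4.4 kcal/mol barrier. The barrier comes from one starting conformer.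

Where does the step finish? It comes with a reaction energy of -31.5 kcal/mol between the minima at either end. The potential mimics ωB97M-V with def2-TZVPD.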